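The forecaster had the structures in front of it, the bonds that change, the level and the medium, and it had no number from any calculation. Let us put the reaction on the board, as it saw it: `c1(c2[c:3](cccc2c(n(CCNC(=O)OC(C)(C)C)n1C)=O)[Cl:1])=O.C[S-:7]>>c1(n(n(c(c2[c:3](cccc21)[S:7]C)=O)C)CCNC(=O)OC(C)(C)C)=O.[Cl-:1]`

In kind, the step is an attack of an anion at a halogen-bearing aromatic carbon.

We read the drawing together. The substrate has a benzene ring fused to a six-membered ring that holds two carbonyl groups and two adjacent nitrogens. One nitrogen bears a methyl group, and the other bears a two-carbon chain that ends in a tert-butyl carbamate. Chlorine sits on C3 of the benzene ring. The methanethiolate has its negative charge on S7. Between the two sides, C3-S7 forms and C3-Cl1 breaks, and chloride is the second product.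

The forecaster reasoned that the ring was only moderately activated. It expected the carbonyl on the fusion carbon next to C3 to take up negative charge. It thought these amide-like carbonyls would be weaker acceptors than a nitro group. The forecaster concluded that a deep, long-lived addition intermediate would be unlikely. It pictured a single transition state with sulfur and chlorine both partly bonded to a puckered C3. The forecaster expected the incoming sulfur to be fairly well bound and the carbon-chlorine bond to be noticeably stretched without being fully broken. It reasoned that attraction between the partners would be partly given up as sulfur bonded to C3, and that this would raise the barrier. The forecaster judged the barrier by weighing moderate activation and a weakly basic nucleophile against a good leaving group.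

Now we turn to the calculation.

The origin of energies and coordinates is a neural network potential named OrbMol v2.

The zero is the two partners' complex, with gas-phase electronic energy.

For the step on our board, the computed energies give a 9.4 kcal/mol barrier. The blind guess of 22.0 kcal/mol for the barrier lies 12.6 kcal/mol over the calculated value. A single arrangement and conformer of the partners was followed, and a lower one may exist.

On the product side we have a reaction energy that comes to -34.6 kcal/mol from the first minimum to the last, with the products still together as one complex.

Let us look next at the bonds themselves. GFN2-xTB supplied both the charges and the Wiberg bond orders. The saddle point carries a bond order of 0.37 for C3-S7 at the transition state, beside a bond order of 0.95 for C3-Cl1.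

What about the distances? For the sulfur side, the computed structure shows C3-S7 of length 2.46 Å at the saddle point, and the product has C3-S7 of length 1.77 Å at the path's product end. The blind guess of 2.20 Å for C3-S7 at the transition state is 0.26 Å shorter than the calculated value.

On the chlorine side, the reactants show a C3-Cl1 distance of 1.74 Å at the start of the path, and the saddle point shows a C3-Cl1 separation of 1.77 Å in the transition state. The forecast of 2.05 Å for C3-Cl1 is 0.28 Å longer than the calculated value. The potential imitates ωB97M-V in def2-TZVPD. A shift fitted to DFT on steps of this kind lowered the energy of the saddle point by three tenths of a kcal/mol.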